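The forecaster had the drawn structures, the list of bonds that change, and the method to be used. It had no energy, no length and no bond order from the calculation. What it saw was the cyclopropane `CC[C@H]1C[C@H]1CO`, which carries an ethyl group on one ring carbon and a hydroxymethyl group on the neighbouring one. The labelled reaction is `C[CH2:9][C@H:7]1C[C@H:2]1[CH2:1]O>>C/[CH:9]=[CH:7]/C/[CH:2]=[CH:1]\O.[H][H]`. The products are the open-chain dienol `C/C=C/C/C=C\O` and dihydrogen `[H][H]`.

The drawing already says which bonds are involved. The ring bond C7-C2 breaks. On the ethyl side C9-H9 breaks, and on the carbinol side C1-H1 breaks. The two hydrogens that are set free join, so that H9-H1 forms. C9-C7 rises to a double bond, and C2-C1 rises to a double bond that bears the hydroxyl group. Going round from H1 through C1, C2, C7 and C9 to H9 gives a ring of six reacting atoms.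

The forecaster pictured all of this as one cyclic motion of six electrons. It reasoned that opening the small ring should help the energy balance, but that the climb would still be costly. The forecaster argued that two strong bonds from carbon to hydrogen would have to be given up before the new bond between the hydrogens and the two new double bonds could pay anything back. It expected the hydroxyl group on C1 and the methyl group on C9 to ease the barrier somewhat, and it guessed a value on that footing. On geometry, the forecaster thought that the ring bond should stretch the most easily and should therefore be long at the saddle point. It expected the two hydrogens to be within bonding contact there, though still further apart than in free dihydrogen. The forecaster judged that breaking and making would be about equally advanced, so it guessed a central transition state.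

Now to the calculated saddle point, beginning with its geometry. The calculation gives H9-H1 at 0.96 Å and C9-H9 at 1.49 Å and C7-C2 at 2.11 Å and C1-H1 at 1.50 Å at the transition state. For reference, the starting material has C7-C2 measuring 1.51 Å at the reactant end of the path and C9-H9 measuring 1.10 Å, and the finished dihydrogen has H9-H1 measuring 0.76 Å at the product end of the path. The structure has a single imaginary frequency of 1114i cm-1. In that vibration the hydrogens do the moving: C1-H1 makes up 36% of the stretching of the four forming and breaking bonds in the imaginary mode, and C7-C2 makes up 1% of the stretching of the four forming and breaking bonds in the imaginary mode.

How far each bond has gone needs a definition: bond orders are Wiberg bond orders in the IAO basis and charges are IAO charges, at B3LYP-D3(BJ)/def2-SVP. By that count the calculation gives a bond order of 0.48 for H9-H1 at the transition state, along with a bond order of 1.45 for C9-C7 and a bond order of 1.43 for C2-C1. For the three bonds that are given up, at the transition state, C9-H9, C7-C2 and C1-H1 are about equally far along. Over the whole set, the four forming and breaking bonds have made 57% of their change in bond order on average at the transition state. As to the course of the reaction, the path runs in one stage, and along the path C1-H1 and C9-H9 change together. The charges on the departing hydrogens are also worth a look: the calculation gives 0.14 e on H9 at the reactant end of the path and 0.04 e on H9 at the transition state.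

With the geometry in hand, the question of cost comes up, and a convention is needed for it: the level is ωB97M-V/def2-TZVP//B3LYP-D3(BJ)/def2-SVP in the gas phase and the energies are given in electronic energy, unless something else is named; a barrier is counted from the minimum at the reactant end of the path. The calculation gives a barrier of 72.1 kcal/mol in electronic energy above the minimum at the reactant end of the path at ωB97M-V/def2-TZVP//B3LYP-D3(BJ)/def2-SVP in the gas phase. For the overall balance it gives a reaction energy of 23.9 kcal/mol in electronic energy between the minima at the two ends of the path at ωB97M-V/def2-TZVP//B3LYP-D3(BJ)/def2-SVP in the gas phase.

That leaves the four guesses, taken one at a time. On the cost of the climb, the blind forecast of 58.0 kcal/mol for the barrier in electronic energy above the minimum at the reactant end of the path at ωB97M-V/def2-TZVP//B3LYP-D3(BJ)/def2-SVP in the gas phase came out 14.1 kcal/mol too low. On the contact between the two hydrogens, the blind forecast of 1.05 Å for H9-H1 at the transition state came out 0.09 Å too long, which counts as a hit. On the opening ring bond, the forecast of 2.15 Å for C7-C2 came out 0.04 Å too long, which counts as a hit. On where the saddle point lies along the path, the blind forecast that the transition state would be central holds: this is a central transition state.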